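Question: how high is the barrier of the step below, and how does that number depend on what is counted?

The bond to be made in `CC/[C:6](=[N:7]\C)[N-:5][N+:3]#[C:9]c1ccccc1>>CC[c:6]1[n:7](C)[c:9](-c2ccccc2)[n:3][n:5]1` is C9-N7, and no bond breaks outright. C6-N7 drops to a single bond, N5-C6 rises to a double bond, and C9-N3, drawn triple on the left, is a ring bond on the right. The phenyl group stays on C9, the methyl group on N7 and the ethyl group on C6. The product has a five-membered ring. The step drawn here, read from left to right, is a ring closure of an N-imidoyl nitrile imine to a 4H-1,2,4-triazole.

How high is the climb to the saddle point of this closure? How far does the number move with the kind of energy, and how far with the level?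

Energies are given in electronic energy at ωB97M-V/def2-TZVP//B3LYP-D3(BJ)/def2-SVP in the gas phase and a barrier is counted from the reactant at its lowest located minimum, unless something else is named. The closure of C9-N7 faces a barrier of 3.6 kcal/mol in electronic energy above the reactant at its lowest located minimum at ωB97M-V/def2-TZVP//B3LYP-D3(BJ)/def2-SVP in the gas phase.

Now the kinds of energy, taken in turn for that same saddle point. With zero-point energy included, the step shows a barrier of 3.2 kcal/mol in electronic energy with zero-point energy above the reactant at its lowest located minimum at ωB97M-V/def2-TZVP//B3LYP-D3(BJ)/def2-SVP in the gas phase. Enthalpy gives a barrier of 2.7 kcal/mol in enthalpy above the reactant at its lowest located minimum at ωB97M-V/def2-TZVP//B3LYP-D3(BJ)/def2-SVP in the gas phase. Harmonic free energy gives a barrier of 4.2 kcal/mol in free energy (harmonic, 1 atm) above the reactant at its lowest located minimum at ωB97M-V/def2-TZVP//B3LYP-D3(BJ)/def2-SVP in the gas phase. The treatment of low modes after Grimme gives each vibration an entropy between that of a harmonic oscillator and that of a free rotor, the closer to the rotor the softer the vibration, while zero-point energy and enthalpy stay harmonic. With this treatment, the step shows a barrier of 3.9 kcal/mol in free energy (low modes after Grimme, 1 atm) above the reactant at its lowest located minimum at ωB97M-V/def2-TZVP//B3LYP-D3(BJ)/def2-SVP in the gas phase. At the other standard state, the harmonic treatment gives a barrier of 4.2 kcal/mol in free energy (harmonic, 1 M) above the reactant at its lowest located minimum at ωB97M-V/def2-TZVP//B3LYP-D3(BJ)/def2-SVP in the gas phase and the low-mode treatment gives a barrier of 3.9 kcal/mol in free energy (low modes after Grimme, 1 M) above the reactant at its lowest located minimum at ωB97M-V/def2-TZVP//B3LYP-D3(BJ)/def2-SVP in the gas phase.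

At the level of the geometries, the kinds can be compared one by one as well. At B3LYP-D3(BJ)/def2-SVP in the gas phase, enthalpy in place of electronic energy moves the barrier, counted from the reactant at its lowest located minimum, by 0.9 kcal/mol: the two values count as about the same. At B3LYP-D3(BJ)/def2-SVP in the gas phase, free energy (low modes after Grimme, 1 atm) in place of electronic energy moves the barrier, counted from the reactant at its lowest located minimum, by 0.3 kcal/mol: the two values count as about the same.

Next comes the level of theory. One set of structures, the saddle point and the minima on both sides as optimised at B3LYP-D3(BJ)/def2-SVP, gives a barrier in electronic energy above the reactant at its lowest located minimum in the gas phase of 4.5 kcal/mol at B3LYP-D3(BJ)/def2-SVP, 5.2 kcal/mol at M06-2X/6-311+G(d,p), 5.8 kcal/mol at M06-2X/def2-TZVP, 4.5 kcal/mol at PBE0-D3(BJ)/def2-TZVP and 3.6 kcal/mol at ωB97M-V/def2-TZVP. Set against the geometry's own level, going from B3LYP-D3(BJ)/def2-SVP to M06-2X/6-311+G(d,p)//B3LYP-D3(BJ)/def2-SVP, in electronic energy in the gas phase, moves the barrier, counted from the reactant at its lowest located minimum, by 0.7 kcal/mol: the two values count as about the same. In the second comparison, going from B3LYP-D3(BJ)/def2-SVP to M06-2X/def2-TZVP//B3LYP-D3(BJ)/def2-SVP, in electronic energy in the gas phase, raises the barrier, counted from the reactant at its lowest located minimum, by 1.3 kcal/mol. In the third, going from B3LYP-D3(BJ)/def2-SVP to PBE0-D3(BJ)/def2-TZVP//B3LYP-D3(BJ)/def2-SVP, in electronic energy in the gas phase, moves the barrier, counted from the reactant at its lowest located minimum, by 0.0 kcal/mol: the two values count as about the same.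

Where does the step lead? The ring closure has a reaction energy of -55.0 kcal/mol in electronic energy between the minima at the two ends of the path at B3LYP-D3(BJ)/def2-SVP in the gas phase. The step shows a reaction energy of -63.4 kcal/mol in electronic energy between the minima at the two ends of the path at ωB97M-V/def2-TZVP//B3LYP-D3(BJ)/def2-SVP in the gas phase.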